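What does this cyclic ketone lose, and how high is the barrier of that step?

Start with the groups at the reacting atoms of `C[C@@H:9]1[CH:2]=[C:5](c2ncco2)[CH2:7][C:6]1=[O:8]`. C6 is the ketone carbon, double-bonded to O8, and its two neighbours are C9 and C7. C9 carries a methyl group and one hydrogen. C7 is a methylene, and its other neighbour, C5, carries an oxazole ring joined through the ring carbon between nitrogen and oxygen.

The whole step as drawn is `C[C@@H:9]1[CH:2]=[C:5](c2ncco2)[CH2:7][C:6]1=[O:8]>>C/[CH:9]=[CH:2]/[C:5](c1ncco1)=[CH2:7].[C-:6]#[O+:8]`. As drawn, from left to right, this step is a cheletropic loss of carbon monoxide from a cyclic ketone to a diene.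

The reactant is a five-membered ring of C9, C2, C5, C7 and C6, with its double bond between C2 and C5. The products are the open-chain diene `[CH2:7]=[C:5](/[CH:2]=[CH:9]/C)c1ncco1` and carbon monoxide, `[C-:6]#[O+:8]`. C9-C6 breaks and C7-C6 breaks, and C6 leaves with O8 as the small molecule. C6-O8 is drawn double in the ketone and triple in carbon monoxide. C9-C2 rises to a double bond, drawn trans. C5-C7 rises to a double bond, and C7 becomes the methylene end of the diene. C2-C5 drops to a single bond.

Every structure stays as optimised in the gas phase; a solvent model changes the energy alone; barriers are heights above the reactant at its lowest located minimum; the barriers told here are electronic energies, all at B3LYP-D3(BJ)/def2-SVP. The barrier of this step is 53.2 kcal/mol in a conductor-like polarizable continuum model of acetonitrile, 54.5 kcal/mol in the SMD (solvation model based on density) continuum model of acetonitrile, a shift of +1.3 kcal/mol with the change of model. Looking at all 453 counted steps of this class, the shift of the barrier has +1.3 kcal/mol as its median and +1.0 kcal/mol to +2.1 kcal/mol as the span of eight in ten; this step belongs to those counted and lies within that span. Where a further step of this class comes in, its barrier in the conductor-like model of acetonitrile plus 1.3 kcal/mol stands for the one in the SMD model of acetonitrile; the margin on that is 0.8 kcal/mol, the farthest that the span runs from its median; what the margin covers is the shift's spread among the counted steps, not a model's error; the margin of this class is larger than half of its median shift (0.8 kcal/mol against 1.3 kcal/mol): in eight of ten counted steps the barrier shifts the same way, by +1.0 kcal/mol at one end and +2.1 kcal/mol at the other. Put to this step, the rule gives 53.2 kcal/mol plus 1.3 kcal/mol, or 54.5 kcal/mol: to the tenth the barrier computed in the SMD model of acetonitrile; without the 1.3 kcal/mol of the rule the gap is 1.3 kcal/mol.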